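`C[SiH:2](C)[CH2:4][C:5](c1ccccc1F)=[O:7]`

Notes to self, reading the groups off the drawing: Si2 bears two methyl groups and one hydrogen, C4 is a methylene carbon bonded to Si2 and to C5, and C5 bears a phenyl ring with a fluorine on the ring carbon next to the one attached to C5. The step as drawn: `C[SiH:2](C)[CH2:4][C:5](c1ccccc1F)=[O:7]>>C[SiH:2](C)[O:7][C:5](c1ccccc1F)=[CH2:4]`. As drawn, from left to right, this step is a 1,3-shift of a silyl group from carbon to oxygen.

The left side is a ketone. C5 is its carbonyl carbon, double-bonded to O7, and O7 has no other partner there. Si2 sits on the alpha carbon C4, so this molecule has a silicon-carbon bond and a terminal oxygen. The right side is a silyl enol ether, an isomer of the ketone. There O7 is a bridging oxygen between Si2 and C5, and C4 is a terminal methylene end carrying its two hydrogens, with nothing on it but those hydrogens and C5. Si2-O7 is the new bond, and Si2-C4 is lost. Si2 passes from C4 to O7. C5-O7 drops to a single bond, and C4-C5 rises to a double bond. C5 has no hydrogen on either side.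

One set of geometries, optimised at B3LYP-D3(BJ)/def2-SVP, serves both levels; each reaction energy is taken between the reactant and the product, each at its lowest located minimum; all energies are electronic energies in the gas phase. This step's reaction energy reads -11.2 kcal/mol at M06-2X/def2-TZVP and -8.1 kcal/mol at ωB97M-V/def2-TZVP; that is a shift of +3.1 kcal/mol. Within the class, over 203 counted steps, the median shift is +2.9 kcal/mol, with eight of ten between +2.5 kcal/mol and +3.4 kcal/mol; among those counted, this step lies inside that span. On a further step of the class, add 2.9 kcal/mol to the value at M06-2X/def2-TZVP, and the result estimates its reaction energy at ωB97M-V/def2-TZVP, give or take 0.5 kcal/mol, that span's farthest reach from its median; the margin is on the shift between the two levels alone, not on how accurate either level is. Worked on this step, -11.2 kcal/mol plus 2.9 kcal/mol makes -8.3 kcal/mol, where ωB97M-V/def2-TZVP gives -8.1 kcal/mol, 0.2 kcal/mol away, inside the margin.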